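The forecaster could see the structures and which bonds change, and it could see no number of the calculation. Start where it started, with the step as drawn: `C[Si](C)(C)[C:2]([CH2:8][CH2:5][C:1](Cl)=[CH2:6])=[CH2:7]>>C[Si](C)(C)[C:2](=[CH2:8])[CH2:7][CH2:6][C:1](Cl)=[CH2:5]`. As drawn, from left to right, this step is a Cope rearrangement. The molecules on the two sides of this step are the same, though atoms have changed places: the step is degenerate.

Reading the left side atom by atom: C2 carries the trimethylsilyl group and a double bond to C7, C1 carries the chlorine and a double bond to C6, and the two methylene carbons C8 and C5 link C2 to C1. Going to the right side, C6-C7 forms and C5-C8 breaks. C2-C7 and C6-C1 each drop to a single bond, while C8-C2 and C1-C5 each rise to a double bond. The trimethylsilyl group stays on C2 and the chlorine stays on C1. The carbons C7, C2 and C8 make up one three-carbon unit, and C6, C1 and C5 make up the other. The transition state in these notes is a boat: the six atoms of the ring in which the bonds form and break lie roughly as in the boat form of cyclohexane, not as in its chair form.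

The forecaster reasoned from symmetry that a step with the same compound on both sides must have its transition state exactly in the middle of the path, with the breaking and the forming bond equal in length. It pictured the two allyl fragments eclipsed over each other in the boat. The forecaster thought this arrangement would cost more than the chair because the terminal carbons would repel each other (a mistake, as the carbons that repel in the boat are the internal ones, C1 and C2) and the orbitals would overlap less well. It expected spin density to gather on the two internal carbons if the transition state took on diradical character. The forecaster reasoned that the silyl and chloro groups should each stabilize such a center, which would tighten the transition state and bring the barrier somewhat below that of the bare hydrocarbon. The forecaster concluded that both partial bonds would have one common length and that the position would be central.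

Now the calculation, beginning with the geometry. The transition state comes with a single imaginary frequency of 506i cm-1. The path has a single stage.

Take the forming bond. The optimised transition state has C6-C7 at 2.15 Å at the transition state, next to C6-C7 at 1.54 Å at the product end of the path. The blind forecast of 1.97 Å for C6-C7 at the transition state proved 0.18 Å too short.

Now the breaking bond, drawn single on the left side of the step. The same structure has C5-C8 at 2.15 Å, next to C5-C8 at 1.54 Å at the reactant end of the path. The blind forecast of 1.97 Å for C5-C8 at the transition state proved 0.18 Å too short. C6-C7 at the transition state, 2.15 Å, and C5-C8, 2.15 Å, are about the same.

Lengths are one measure, and the electronic side is the next thing to look at. For that part, charges are IAO charges and bond orders are Wiberg bond orders in the IAO basis, at B3LYP-D3(BJ)/def2-SVP. At the carbons of the forming bond, the calculation has a charge of -0.31 e on C6 at the reactant end of the path and a charge of -0.28 e on C6 at the transition state. Its partner shows a charge of -0.28 e on C7 at the reactant end of the path and a charge of -0.25 e on C7 at the transition state. At the carbons of the breaking bond, the numbers are worth keeping too: a charge of -0.23 e on C5 at the reactant end of the path and a charge of -0.28 e on C5 at the transition state. The other end of that bond has a charge of -0.23 e on C8 at the reactant end of the path and a charge of -0.25 e on C8 at the transition state.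

How far have the bonds come? The two partial bonds carry a bond order of 0.45 for C6-C7 and a bond order of 0.45 for C5-C8. Around the ring stand a bond order of 1.43 for C1-C5 and a bond order of 1.43 for C8-C2. Next come a bond order of 1.43 for C6-C1 and a bond order of 1.43 for C2-C7. C6-C7 has made 45% of its change in bond order, and C5-C8 has made 55% of its change in bond order. The two forming and breaking bonds have made 50% of their change in bond order on average. In the motion across the saddle, C6-C7 makes up 50% of the stretching of the two forming and breaking bonds in the imaginary mode, and C5-C8 makes up 50% of the stretching of the two forming and breaking bonds in the imaginary mode. On where the transition state sits along the path, the blind forecast that the transition state would be central holds: the transition state is central.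

Now for the energies: here the level is B3LYP-D3(BJ)/def2-TZVP//B3LYP-D3(BJ)/def2-SVP in the gas phase, energies are told in free energy (low modes after Grimme, 1 atm) and a barrier is measured from the minimum at the reactant end of the path, save where something else is named. Between the two ends, the calculation has a 0.0 kcal/mol reaction energy in free energy (low modes after Grimme, 1 atm) between the minima at the two ends of the path at B3LYP-D3(BJ)/def2-TZVP//B3LYP-D3(BJ)/def2-SVP in the gas phase.

One side note comes next. Going from the gas phase to the SMD (solvation model based on density) continuum model of acetonitrile at B3LYP-D3(BJ)/def2-SVP, in electronic energy, moves the barrier, counted from the reactant at its lowest located minimum, by 0.2 kcal/mol: the two values count as about the same. Going from the gas phase to the SMD (solvation model based on density) continuum model of toluene at B3LYP-D3(BJ)/def2-SVP, in electronic energy, moves the barrier, counted from the reactant at its lowest located minimum, by 0.1 kcal/mol: the two values count as about the same.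

That leaves the height of the climb. Level after level on the same structures (the saddle point and the minima on both sides, from B3LYP-D3(BJ)/def2-SVP), the barrier in free energy (low modes after Grimme, 1 atm) above the minimum at the reactant end of the path in the gas phase reads 35.4 kcal/mol at B3LYP-D3(BJ)/def2-SVP, 40.3 kcal/mol at M06-2X/def2-TZVP, 42.8 kcal/mol at ωB97X-D/def2-SVP, 42.7 kcal/mol at ωB97X-D/def2-TZVP and 35.2 kcal/mol at B3LYP-D3(BJ)/def2-TZVP. The blind forecast of 37.0 kcal/mol for the barrier in free energy (low modes after Grimme, 1 atm) above the minimum at the reactant end of the path at B3LYP-D3(BJ)/def2-TZVP//B3LYP-D3(BJ)/def2-SVP in the gas phase proved 1.8 kcal/mol too high, which counts as a hit.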